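The reactant is an open chain: a methyl ketone whose carbonyl carbon is joined through two methylene groups to an alkene carbon, and that alkene bears three methyl groups. The labelled reaction is `C[C:5](=O)[CH2:8]C[C:6](C)=[C:1](C)C>>C[C:5](=O)[C:1](C)(C)[C:6]1(C)C[CH2:8]1`. In the product a cyclopropane ring stands beside a quaternary carbon that holds the acetyl group. C8-C6 forms, C5-C1 forms, and C8-C5 breaks.

Reactant end of the path, transition state, product end: in that order, the Wiberg orders (IAO basis, at B3LYP-D3(BJ)/def2-SVP) of the bonds that change: C8-C6 0.00, 0.28, 0.97; C5-C1 0.00, 0.75, 0.93; C8-C5 0.98, 0.54, 0.00; C6-C1 1.82, 1.05, 0.95.

C5-C1 joins the carbonyl carbon to the alkene carbon with two methyl groups, and C8-C6 joins the methylene next to the carbonyl to the other alkene carbon. In the calculation, among the bonds that form or break the one furthest along at the transition state is C5-C1, which forms, at 80% of its change in bond order; the one least far along is C8-C6, which forms, at 29%.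

A synchronicity of 1 would mean that the bonds that form or break (C8-C6, C5-C1 and C8-C5) have all gone through the same share of their change in bond order at the transition state; it is 0.72, and the bonds that only change their order are not counted in it.

In e, and once more in the order reactant end of the path, transition state, product end, the labelled atoms bear these IAO charges, at B3LYP-D3(BJ)/def2-SVP: C8 -0.29, -0.32, -0.27; C5 0.39, 0.31, 0.38; C1 0.00, -0.01, 0.00; C6 -0.01, 0.20, 0.03.

C6 is the alkene carbon that carries one methyl group and the methylene chain, and in the product it is the ring carbon bonded to the quaternary centre. For this atom the computed charges show that of the three places it is at the transition state that C6 is most positive: by 0.21 e against the reactant end of the path, by 0.17 e against the product end.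

Summed without regard to sign, the charge on the labelled atoms is larger at the transition state than at either end of the path.

Added up over the changing bonds that end at one atom, the Wiberg orders at the reactant end of the path, at the transition state and at the product end come to: C6 (C8-C6 and C6-C1): 1.82, 1.33, 1.92, lowest at the transition state.

Of every 100 labelled carbon and hydrogen atoms, in the steps computed for this set as this one was, that have two or more changing bonds and are more positive at the transition state than at either end of the path, the sum of these bonds' orders is lowest at the transition state, by 0.10 or more against both ends, in 84, neither lowest nor highest by that much in 15, and highest in 1; C6 is one of the 84 with the lowest sum at the transition state.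

The acetyl group passes from the methylene C8 to the alkene carbon C1 through a ring of four reacting atoms, and for this passage the calculation finds a barrier of 69.6 kcal/mol in electronic energy above the minimum at the reactant end of the path at ωB97M-V/def2-TZVP//B3LYP-D3(BJ)/def2-SVP in the gas phase.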